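`F[C:6]1=[CH:1][CH:5]=[CH:8][C@H:4]1[SiH3:7]>>F[C@:6]1([SiH3:7])[CH:1]=[CH:5][CH:8]=[CH:4]1` and `C[C:6]1=[CH:1][CH:5]=[CH:8][C@@H:4]1[SiH3:7]>>C[C@@:6]1([SiH3:7])[CH:1]=[CH:5][CH:8]=[CH:4]1`.

Read from left to right, both reactions drawn here are of one class: each is a [1,5]-sigmatropic shift of a silyl group around a cyclopentadiene ring.

The single change between the two structures is the group on C6: a fluorine atom in the fluoro member, a methyl group in the methyl member. Each reactant is a cyclopentadiene, a ring of five carbon atoms, with double bonds joining C6 to C1 and C5 to C8. Its one saturated ring carbon, C4, carries a hydrogen atom and the silyl group, whose silicon atom is Si7. In both reactions the Si7-C6 bond forms and the Si7-C4 bond breaks. C6-C1 and C5-C8 drop to single bonds, while C1-C5 and C4-C8 rise to double bonds. The varied group sits on an atom that gains a bond, next to the atom that loses one. Each product is a cyclopentadiene whose saturated ring carbon, C6, bears both the silyl group and the varied group.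

At 1.0 kcal/mol or less a gap counts as too close to call; the two barriers have the same kind of zero: the reactant at its lowest located minimum; both kinds of energy rest on the geometries computed at B3LYP-D3(BJ)/def2-SVP, and the harmonic frequencies are computed there too; every barrier below is computed at B3LYP-D3(BJ)/def2-SVP in the gas phase; for the free energies every molecule counts as an ideal gas at 1 atm and 298.15 K.

For the fluoro member the barrier in electronic energy is 19.8 kcal/mol, for the methyl member it is 15.3 kcal/mol: the methyl member has the lower barrier, by 4.5 kcal/mol.

In free energy the calculation gives 20.1 kcal/mol for the fluoro member and 16.1 kcal/mol for the methyl member: the methyl member has the lower barrier, by 4.0 kcal/mol.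

With the change of the kind of energy the fluoro member's barrier moves by +0.3 kcal/mol and the methyl member's by +0.8 kcal/mol; the gap between the two, counted as the methyl member's barrier less the fluoro member's, changes from -4.5 kcal/mol to -4.0 kcal/mol, by 0.5 kcal/mol.

Taking the counted pairs of the class together, 132 pairs of 107 reactions, the sizes of the moves have these medians: 0.5 kcal/mol for a barrier, 0.3 kcal/mol for a gap; for eight of ten gaps the move is 0.6 kcal/mol or less; 98 of the pairs have a gap that is called in electronic energy: in free energy the order is kept in 93 of these, turned round in none and too close to call in 5; this pair is among those counted.

Should a further pair of this class come up, the gap in free energy is estimated as the gap in electronic energy, plus or minus 0.6 kcal/mol in eight cases of ten; against a gap's 0.3 kcal/mol, a barrier's own median move is 0.5 kcal/mol: more, but not twice as much; what is counted is what the change of the kind of energy does to a pair's gap, not the error of the harmonic treatment.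

This pair's gap moves by 0.5 kcal/mol, within the allowance of 0.6 kcal/mol; and the order stands: the lower barrier is the methyl member's in electronic energy and in free energy.

How often such an estimate holds was counted on some computed cases of the class; for further cases it may hold less often.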